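`C=[C:1](C)[O:9]/[C:4](C)=[CH:3]/N`

You have two bonds to make and break in this step, C1-C3 and C1-O9, and here is the reaction that holds them: `C=[C:1](C)[O:9]/[C:4](C)=[CH:3]/N>>C=[C:1](C)[C@H:3](N)[C:4](C)=[O:9]`. The steps classed with this one are steps that start from one molecule, taken from a public data set and computed anew; they share one pattern of bonds with it: a carbon-carbon bond forms, a carbon-oxygen bond breaks, a carbon-oxygen single bond becomes a double bond and a carbon-carbon double bond becomes a single bond. Of a structure only the changing bonds, and which of them have an atom in common, decide on membership; 10 non-hydrogen atoms is the largest member's size.

What do you see in the reactant? It is one open-chain molecule, an ether with O9 as its oxygen. On one side O9 is joined to C1, which carries a methyl group and a double bond to a methylene end. On the other side O9 is joined to C4, which carries a methyl group and a double bond to C3. And C3? It carries one hydrogen and an amino group.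

Now take the labels in turn. C1-O9 breaks and C1-C3 forms. Which bonds change their order? C4-O9 rises to a double bond and C4-C3 drops to a single bond. Where are the reacting atoms at the saddle point? There C1, O9, C4 and C3 form a ring of four atoms. What do you get at the end? A ketone: C4 bears the new carbonyl oxygen O9, and C3, now a stereocentre, bears the amino group, its hydrogen and the new bond to C1.

Both barriers count from the minimum at the reactant end of the path, at B3LYP-D3(BJ)/def2-SVP in the gas phase, with geometries and harmonic frequencies of that level; in this class one molecule passes through the saddle point. The zero-point energy is the vibrational energy left at absolute zero; the saddle point's share less the starting point's is added to the electronic barrier. The electronic barrier of this step, 68.3 kcal/mol, becomes 65.2 kcal/mol with zero-point energy: the correction amounts to -3.1 kcal/mol. In the 79 steps counted for this class the median correction is -2.3 kcal/mol, four in five from -3.1 kcal/mol to -1.4 kcal/mol; this step's correction lies at the lower end of that range. The rule to carry over: electronic barrier less 2.3 kcal/mol gives the barrier with zero-point energy, within 0.9 kcal/mol for at least four in five counted steps. Tried on this step: 68.3 kcal/mol with 2.3 kcal/mol taken off comes to 66.0 kcal/mol; the calculation gives 65.2 kcal/mol: 0.8 kcal/mol off, inside the margin.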